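A forecaster working on this case saw the reactants, the product, the bonds that change, the level and the medium, and it saw no number of the calculation. The reaction as drawn is `COC[C:4](COC)=[C:1]=O.C[C:8]#[CH:6]>>COC[C:4]1(COC)[C:1](=O)[C:8](C)=[CH:6]1`. As drawn, from left to right, this step is a [2+2] cycloaddition of a ketene with an alkyne to a cyclobutenone. Partner A is `COC[C:4](=[C:1]=O)COC`, which bears C1 and C4, and partner B is `[CH:6]#[C:8]C`, which bears C6 and C8.

In partner A, C4 carries two methoxymethyl groups and is doubly bonded to C1, which is in turn doubly bonded to oxygen. In partner B, C8 carries a methyl group and is triply bonded to the terminal carbon C6. Two bonds form, C4-C6 and C1-C8. In the product, C4-C1 is a single bond and C8-C6 a double bond. The product as drawn holds a four-membered ring.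

From these structures the forecaster reasoned that C1 would be the electrophilic site. It expected C1-C8 to form far ahead of C4-C6. The forecaster judged that the two methoxymethyl groups would make C4 hard to approach, and it expected C4-C6 to stay long for that reason. Those groups should also raise the barrier somewhat, the forecaster argued. The methyl group on C8 should help the attack on C1 by donating electron density, but bonding at that substituted carbon should carry a cost of its own. The forecaster reasoned that the stiffer triple bond and its less polarizable pi system would make the alkyne a reluctant partner. It also thought that a tightly organized transition state would cost some free energy. The forecaster pictured a central transition state, with one bond largely formed and the other barely begun. It concluded with one figure for the barrier and one length for each forming bond.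

The geometry of the saddle point comes next. The optimised structure has C4-C6 measuring 2.55 Å at the transition state. The forecast of 2.65 Å for C4-C6 came out 0.10 Å too long, which counts as a hit. For the other new bond, the calculation has C1-C8 measuring 1.64 Å. The forecast of 1.95 Å for C1-C8 came out 0.31 Å too long. For reference, the path ends with C4-C6 measuring 1.54 Å at the product end of the path and C1-C8 measuring 1.49 Å.

By bond order is meant the Wiberg bond order in the IAO basis, by charge the IAO charge, at B3LYP-D3(BJ)/def2-SVP. On that scale, the saddle point carries a bond order of 0.27 for C4-C6 at the transition state and a bond order of 0.67 for C1-C8. Alongside them stand a bond order of 1.34 for C4-C1 and a bond order of 2.14 for C8-C6. C4-C6 has covered 28% of the way to its product bond order, and C1-C8 has covered 65% of the way to its product bond order. The two forming bonds have made 47% of their change in bond order on average. The blind forecast that the transition state would be central holds: this is a central transition state. The path has a single stage.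

Orbital energies and charges describe the electronic side of the same structure. Of the two frontier pairings, the gap from the HOMO of partner A to the LUMO of partner B at B3LYP-D3(BJ)/def2-SVP, 7.8 eV, is larger than the gap from the HOMO of partner B to the LUMO of partner A at B3LYP-D3(BJ)/def2-SVP, 6.1 eV. On the charges, partner B has given up 0.24 e of charge at the transition state, and partner A has taken up 0.24 e of charge at the transition state.

The energies remain. The level is ωB97M-V/def2-TZVP//B3LYP-D3(BJ)/def2-SVP in the gas phase and the energies are given in free energy (harmonic, 1 M), unless something else is named; a barrier is counted from the complex of the two partners. The split into distortion and interaction runs as follows in electronic terms: the 37.0 kcal/mol of electronic energy to distort partner A, the 11.4 kcal/mol of electronic energy to distort partner B and the electronic interaction energy of -22.5 kcal/mol between them add up to the barrier of 25.9 kcal/mol in electronic energy above the separated molecules at B3LYP-D3(BJ)/def2-SVP in the gas phase. Between the two ends of the path, the calculation places a reaction energy of -29.8 kcal/mol in free energy (harmonic, 1 M) between the minima at the two ends of the path at ωB97M-V/def2-TZVP//B3LYP-D3(BJ)/def2-SVP in the gas phase. For the climb itself, the result is a 38.0 kcal/mol barrier in free energy (harmonic, 1 M) above the complex of the two partners at ωB97M-V/def2-TZVP//B3LYP-D3(BJ)/def2-SVP in the gas phase. The blind forecast of 31.0 kcal/mol for the barrier in free energy (harmonic, 1 M) above the complex of the two partners at ωB97M-V/def2-TZVP//B3LYP-D3(BJ)/def2-SVP in the gas phase came out 7.0 kcal/mol too low.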